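The case pairs `OCO` with `C=NN`, written with labels as `O[CH2:2][OH:8].N[N:6]=[CH2:5]>>O[CH:2]=[O:8].N[NH:6][CH3:5]`. In the first partner, C2 bears two hydroxyl groups and two hydrogen atoms; one of these hydroxyl groups is O8 with its hydrogen H8, and one of the hydrogens on carbon is H2. In the second partner, the methylene carbon C5 is doubly bonded to N6, and N6 carries an amino group. The products are `[O:8]=[CH:2]O` and `[CH3:5][NH:6]N`, so two hydrogen atoms pass from one molecule to the other. C2-H2 breaks and H2-C5 forms. O8-H8 breaks and H8-N6 forms. C2-O8 rises to a double bond, while C5-N6 drops to a single bond. The reacting atoms C2, H2, C5, N6, H8 and O8 form a ring of six at the transition state.

Three questions remain open once the drawing has been read. Where on the path does the transition state lie? How far has each of the four bonds to hydrogen come there? How high is the barrier?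

Two conventions are needed for the discussion. Throughout, by bond order is meant the Wiberg bond order in the IAO basis, by charge the IAO charge. Further, energies are given in electronic energy at B3LYP-D3(BJ)/def2-SVP in the gas phase, unless something else is named, and a barrier is counted from the complex of the two partners.

At the reactant end of the path, the matter of interest is where H2 and H8 stand relative to the atoms they leave and the atoms they go to. The calculation places them as follows: 1% into the stretch of the path in which the bonds change, the electronic energy at B3LYP-D3(BJ)/def2-SVP in the gas phase stands at 17.3 kcal/mol above the complex of the two partners; H2-C5 is 1.99 Å long (bond order 0.05), H8-N6 is 1.62 Å long (0.16), C2-H2 is 1.12 Å long (0.88), O8-H8 is 1.00 Å long (0.72).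

The next thing to look at is the location of the saddle point. According to the calculation, the transition state lies at 43% of the stretch of the path in which the bonds change. On a scale of bond change, judged by how far the bond changes have come, the transition state is central. As to the form of the profile, the path has a single stage.

The two hydrogen atoms can then be taken separately at the saddle point. For the hydrogen that travels between oxygen and nitrogen, O8-H8 and H8-N6 are about equally far along at the transition state. For the hydrogen that travels between the two carbon atoms, at the transition state, C2-H2 and H2-C5 are about equally far along. Which of the two transfers has come further there? The calculation finds that at the transition state, H2-C5 is less advanced than H8-N6, and that at the transition state, O8-H8 is further along than C2-H2.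

A point just beyond the saddle point shows the same four bonds again, and the lengths around H2 deserve attention there. In the calculation, 50% into the stretch of the path in which the bonds change, the electronic energy at B3LYP-D3(BJ)/def2-SVP in the gas phase stands at 32.2 kcal/mol above the complex of the two partners; H2-C5 is 1.48 Å long (bond order 0.42), H8-N6 is 1.10 Å long (0.66), C2-H2 is 1.34 Å long (0.50), O8-H8 is 1.42 Å long (0.23).

There remains the height of the climb. The path's own level gives a 33.7 kcal/mol barrier in electronic energy above the complex of the two partners at B3LYP-D3(BJ)/def2-SVP in the gas phase. On the same geometries, the second level gives a 37.7 kcal/mol barrier in electronic energy above the complex of the two partners at ωB97M-V/def2-TZVP//B3LYP-D3(BJ)/def2-SVP in the gas phase.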